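Which number is the barrier of this step, when several different values can be quoted for one and the same saddle point?

Take the step as drawn, `Fc1cccc([C:2]#[CH:6])c1.C[B:7](C)[Cl:3]>>C[B:7](C)/[CH:6]=[C:2](/c1cccc(F)c1)[Cl:3]`: C6-B7 and C2-Cl3 have to form, and B7-Cl3 has to break. C6-C2 is drawn triple on the left and double on the right. The step drawn here, read from left to right, is a haloboration of an alkyne, boron and the halogen adding to one side over four centres.

All the values that I am about to give you belong to one saddle point on that path. The questions to put are these. How high is it in bare electronic energy? What happens to that figure as we move from one kind of energy to the next? And from which starting point is it counted?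

Let us fix the convention. What follows is electronic energy at ωB97M-V/def2-TZVP on geometries from B3LYP-D3(BJ)/def2-SVP in the gas phase, with each barrier counted from the separated molecules, wherever nothing else is named. On that footing, this step carries a 16.2 kcal/mol barrier in electronic energy above the separated molecules at ωB97M-V/def2-TZVP//B3LYP-D3(BJ)/def2-SVP in the gas phase.

Now go through the kinds of energy in turn. With zero-point energy in the count, the calculation gives a 17.2 kcal/mol barrier in electronic energy with zero-point energy above the separated molecules at ωB97M-V/def2-TZVP//B3LYP-D3(BJ)/def2-SVP in the gas phase. Enthalpy comes next, with a 16.6 kcal/mol barrier in enthalpy above the separated molecules at ωB97M-V/def2-TZVP//B3LYP-D3(BJ)/def2-SVP in the gas phase.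

Free energy is the next kind. The free energy of activation is the difference in Gibbs free energy between the transition state and the starting point of the count, the quantity that transition-state theory ties to the rate constant of a step. Its plain form here is a 29.6 kcal/mol barrier in free energy (harmonic, 1 atm) above the separated molecules at ωB97M-V/def2-TZVP//B3LYP-D3(BJ)/def2-SVP in the gas phase. The treatment of low modes is the next choice, and with it the step carries a 30.6 kcal/mol barrier in free energy (low modes after Grimme, 1 atm) above the separated molecules at ωB97M-V/def2-TZVP//B3LYP-D3(BJ)/def2-SVP in the gas phase. The standard state is the last choice, and here the two treatments give a 27.7 kcal/mol barrier in free energy (harmonic, 1 M) above the separated molecules at ωB97M-V/def2-TZVP//B3LYP-D3(BJ)/def2-SVP in the gas phase and a 28.7 kcal/mol barrier in free energy (low modes after Grimme, 1 M) above the separated molecules at ωB97M-V/def2-TZVP//B3LYP-D3(BJ)/def2-SVP in the gas phase.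

Now the zero. All of these values count from the separated molecules. The two partners also form a complex, and that minimum at the reactant end of the path is a starting point of its own. From there, the same saddle point carries a 20.6 kcal/mol barrier in electronic energy above the complex of the two partners at ωB97M-V/def2-TZVP//B3LYP-D3(BJ)/def2-SVP in the gas phase. The free-energy counterpart is a 22.7 kcal/mol barrier in free energy (low modes after Grimme, 1 atm) above the complex of the two partners at ωB97M-V/def2-TZVP//B3LYP-D3(BJ)/def2-SVP in the gas phase.

How far apart do the two zeros lie? Counted from the complex of the two partners the barrier in electronic energy at B3LYP-D3(BJ)/def2-SVP in the gas phase is 5.8 kcal/mol higher than counted from the separated molecules. The depth of the complex is no sharp number here: in a double-zeta basis close partners borrow each other's basis functions, and that lowers both the complex and the transition state by a few kcal/mol against the separated molecules.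

And where does the step lead? The step has a -6.8 kcal/mol reaction energy in electronic energy between the minima at the two ends of the path at ωB97M-V/def2-TZVP//B3LYP-D3(BJ)/def2-SVP in the gas phase. The same path has a -8.9 kcal/mol reaction energy in electronic energy between the minima at the two ends of the path at B3LYP-D3(BJ)/def2-SVP in the gas phase.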